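The bonds to be made and broken are read from the labelled reaction, `CC(C)C[C-:2]([CH:6]=[CH2:7])[N+:8]#[C:9]C>>CC(C)C[C:2]1=[CH:6][CH2:7][C:9](C)=[N:8]1`. As drawn, from left to right, this step is a 1,5-electrocyclisation of a C-vinyl nitrile ylide. One new bond has to be made, C9-C7, and it joins the two ends of the five-atom chain that runs through C7, C6, C2 and N8 to C9. No pair of atoms bonded in the reactant is parted in the product, so nothing breaks outright, and the other changes are changes of bond order. C2-C6 is a single bond in the reactant and rises to a double bond in the product. C6-C7 is the double bond of the vinyl group and drops to a single bond. C2-N8 is drawn as a single bond on both sides, and the drawings alone assign it no change.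

In the reactant the formal charges sit on neighbouring atoms: C2 carries the negative charge and N8 the positive one, so the molecule as a whole is neutral. C2 has three partners: the vinyl group through C6, the nitrogen N8, and an isobutyl group attached through its methylene carbon. N8 has a triple bond to C9, and C9 carries a methyl group. Of the two vinyl carbons, C6 bears one hydrogen and C7 is a terminal methylene with two. Of the two atoms of the new bond, C7 therefore bears hydrogens alone, and C9 bears the methyl group. The isobutyl group stands on C2, next to C6 and N8, and its branching carbon lies one atom away from that position.

The product carries no formal charges. Its ring has five members, four carbons and one nitrogen: C2, C6, C7, C9 and N8. C7 is now a ring methylene between C6 and C9, with the same two hydrogens it had as the vinyl terminus. C9 keeps its methyl group and has a double bond to N8. C2 keeps its isobutyl group and has its double bond to C6. At B3LYP-D3(BJ)/def2-SVP in the gas phase: electronic energies, counted from the minimum at the reactant end of the path; a bond's progress is the share made of its change in Wiberg bond order between the path's two ends. The step has a barrier of 11.9 kcal/mol and a reaction energy of -42.9 kcal/mol. At the saddle point C9-C7 measures 2.44 Å (bond order 0.32). The 66 steps of its class, computed alike, have a median of 25% for how far the forming bond has come at the saddle point, and eight of ten lie between 24% and 25%; here it is 25%: this step lies at the upper edge of that span, within a point of its end. Of these steps the half with a reaction energy of -42.9 kcal/mol or under has its saddle points at a median of 24%, the other half at 25%: within a point of each other: in this class the two halves do not part; this step is of the more downhill half. Three classes, computed alike and ordered by their median reaction energies, each with that median and, behind it, the median of how far the bonds have come at its saddle points: this step's class, 66 steps: -42.9 kcal/mol, 25%; a six-electron ring closure of a dienylketene to a cyclohexa-2,4-dienone, 118 steps: -28.6 kcal/mol, 27%; a loss of dinitrogen from a 2,5-disubstituted tetrazole to a nitrile imine, 256 steps: +19.1 kcal/mol, 68%. In this step's class the bonds have come within one point of the class's median in eight of ten or more of the steps: so much to allow for on a next step of the class. On the same geometries the more reliable ωB97M-V/def2-TZVP gives this step a reaction energy of -51.7 kcal/mol. At ωB97M-V/def2-TZVP the median reaction energy for this step's class would be about -51 kcal/mol in place of -42.9 kcal/mol.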